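`C[S@:8](=[N:4]S(=O)(=O)CC#N)[C:6](C)(C)[CH3:1]`

Which bonds have to be made and broken? You read H1-N4, H1-C1 and C6-S8 off the labels of `C[S@:8](=[N:4]S(=O)(=O)CC#N)[C:6](C)(C)[CH3:1]>>C[S:8][NH:4]S(=O)(=O)CC#N.C[C:6](C)=[CH2:1]`.

The step drawn here, read from left to right, is a syn elimination of a sulfilimine over five centres, the nitrogen taking the beta hydrogen, giving an alkene and a sulfenamide.

What do you have on the left? One molecule, `C[S@:8](=[N:4]S(=O)(=O)CC#N)[C:6](C)(C)[CH3:1]`, with S8 at its centre. S8 bears three groups: a methyl group, a tert-butyl group attached through C6, and N4 attached by a double bond. The drawing also gives S8 a defined configuration. N4 carries one further substituent, a sulfonyl group, and the sulfur of that group bears a cyanomethyl group. Where is H1? It sits on C1, one of the three methyl carbons that C6 holds. N4 bears no hydrogen in the reactant.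

Now the changes. H1-N4 forms. H1-C1 breaks. C6-S8 breaks, and the one molecule becomes two. C1-C6 rises to a double bond. What stands on the right? First `[CH2:1]=[C:6](C)C`, in which C6 bears two methyl groups. Beside it stands `C[S:8][NH:4]S(=O)(=O)CC#N`, in which S8 bears the methyl group and a single bond to N4, and N4 bears the former H1 and the sulfonyl group.

The class here is one where one molecule passes through the saddle point; the barriers stand above the reactant at its lowest located minimum, and B3LYP-D3(BJ)/def2-SVP supplied energies, geometries and harmonic frequencies, for an ideal gas at 298.15 K and 1 atm. Zero-point energy, thermal enthalpy and entropy all change on the way up; the first two changes, and minus the temperature times the third, make the electronic barrier a free energy of activation. This step's barrier: 21.8 kcal/mol in electronic energy, 18.1 kcal/mol in free energy; the correction is -3.7 kcal/mol. Taken alone the entropy term amounts to -0.2 kcal/mol; with one molecule, translation is kept and rotation nearly so, and what changes is vibration. A median correction of -3.6 kcal/mol comes from 95 counted steps of the class; the range -4.2 kcal/mol to -3.1 kcal/mol covers four of five; the step told here lies inside that range. On a further step of the class take 3.6 kcal/mol off the electronic barrier and keep a margin of 0.6 kcal/mol: that held in at least four of five counted steps. Applied here the rule yields 18.2 kcal/mol, the calculation 18.1 kcal/mol; that leaves 0.1 kcal/mol, which is inside the margin. With the geometries unchanged, a better level, ωB97M-V/def2-TZVP, gives this step an electronic barrier of 33.4 kcal/mol.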